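`FC(F)[C:2]#[N+:7][S-:5].C/[CH:6]=[N:1]/c1ccc(Cl)cc1`

The bonds to make are C2-C6 and S5-N1, and the reaction as drawn is `FC(F)[C:2]#[N+:7][S-:5].C/[CH:6]=[N:1]/c1ccc(Cl)cc1>>C[C@H:6]1[C:2](C(F)F)=[N:7][S:5][N:1]1c1ccc(Cl)cc1`. C2 carries the difluoromethyl group, and C6 carries the methyl group. S5 stands at the end of the chain through N7, and N1 bears the chlorophenyl ring. No bond breaks outright. C6-N1 drops to a single bond, and C2-N7, drawn triple on the left, is drawn double on the right. The product is a five-membered ring. The step drawn here, read from left to right, is a 1,3-dipolar cycloaddition of a nitrile sulfide to an imine. This way round is computed here as a rival to the other one; whether partners of these two kinds take it in an experiment is not said here.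

How high is the climb from the two molecules to the saddle point between them? When somebody quotes that height, which kind of energy is meant, and counted from where? Does one number serve, or several?

For what follows, unless something else is named, an energy here is an electronic energy at ωB97M-V/def2-TZVP on geometries from B3LYP-D3(BJ)/def2-SVP in the gas phase, and a barrier is counted from the separated molecules. The calculation gives a barrier of 11.7 kcal/mol in electronic energy above the separated molecules at ωB97M-V/def2-TZVP//B3LYP-D3(BJ)/def2-SVP in the gas phase. Zero-point energy comes in next, with a barrier of 12.7 kcal/mol in electronic energy with zero-point energy above the separated molecules at ωB97M-V/def2-TZVP//B3LYP-D3(BJ)/def2-SVP in the gas phase. Enthalpy brings a barrier of 12.2 kcal/mol in enthalpy above the separated molecules at ωB97M-V/def2-TZVP//B3LYP-D3(BJ)/def2-SVP in the gas phase.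

The figure that enters a rate equation is the gap between the transition state and its starting point at a chosen temperature and standard state. Free energy gives a barrier of 26.2 kcal/mol in free energy (harmonic, 1 atm) above the separated molecules at ωB97M-V/def2-TZVP//B3LYP-D3(BJ)/def2-SVP in the gas phase. Another treatment of the low modes gives a barrier of 27.1 kcal/mol in free energy (low modes after Grimme, 1 atm) above the separated molecules at ωB97M-V/def2-TZVP//B3LYP-D3(BJ)/def2-SVP in the gas phase. Changing the standard state gives a barrier of 24.3 kcal/mol in free energy (harmonic, 1 M) above the separated molecules at ωB97M-V/def2-TZVP//B3LYP-D3(BJ)/def2-SVP in the gas phase. Both changes at once give a barrier of 25.2 kcal/mol in free energy (low modes after Grimme, 1 M) above the separated molecules at ωB97M-V/def2-TZVP//B3LYP-D3(BJ)/def2-SVP in the gas phase.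

Everything so far counts from the separated molecules. Where else can the count begin? The other zero is the complex that the two partners form. From that complex, the calculation has a barrier of 17.4 kcal/mol in electronic energy above the complex of the two partners at ωB97M-V/def2-TZVP//B3LYP-D3(BJ)/def2-SVP in the gas phase. Free energy on the same zero comes to a barrier of 20.2 kcal/mol in free energy (harmonic, 1 atm) above the complex of the two partners at ωB97M-V/def2-TZVP//B3LYP-D3(BJ)/def2-SVP in the gas phase. The other low-mode treatment brings a barrier of 19.2 kcal/mol in free energy (low modes after Grimme, 1 atm) above the complex of the two partners at ωB97M-V/def2-TZVP//B3LYP-D3(BJ)/def2-SVP in the gas phase.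

The geometry level has its own gap between the two zeros. Counted from the complex of the two partners the barrier in electronic energy at B3LYP-D3(BJ)/def2-SVP in the gas phase is 9.3 kcal/mol higher than counted from the separated molecules. One caution: in a basis of this size each partner borrows the other's basis functions once the two are close, which lowers the complex and the transition state by a few kcal/mol against the separated molecules (basis-set superposition).

Last comes the question of where the step leads. The step has a reaction energy in electronic energy between the minima at the two ends of the path at B3LYP-D3(BJ)/def2-SVP in the gas phase that comes to -25.8 kcal/mol. The step also has a reaction energy in electronic energy between the minima at the two ends of the path at ωB97M-V/def2-TZVP//B3LYP-D3(BJ)/def2-SVP in the gas phase that comes to -37.9 kcal/mol.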